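What happens to the atoms of this amide when it splits into two molecules, and how much does its barrier depend on the calculation behind it?

Begin with the groups at the reacting atoms: in the step `C=[CH:8][C:4](C)(C)[C:9](=O)[NH2:5]>>C[C:4](C)=[C:9]=O.C=[CH:8][NH2:5]`, C4 carries two methyl groups and stands between a vinyl group and an amide group. The bonds that change in this step: a carbon-nitrogen bond forms, a carbon-carbon bond breaks, a carbon-nitrogen bond breaks and a carbon-carbon single bond becomes a double bond; the members of its class, steps that start from one molecule, drawn from two public data sets and recomputed here, share this pattern. In the steps of one class the same bonds change and the same ones share an atom; the members have at most 10 non-hydrogen atoms.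

The reactant is a primary amide. Its carbonyl carbon C9 bears the oxygen and the nitrogen N5, which carries two hydrogens, and its third bond runs to C4, a carbon with no hydrogen on it. C8 is the inner carbon of the vinyl group: it bears one hydrogen and a double bond to a terminal methylene. In the reactant, N5 and C8 lie three bonds apart along the chain through C9 and C4. At the saddle point the reacting atoms form a ring of four atoms. Two bonds break, C4-C8 and C9-N5. The products hold what is new: N5-C8 is a new bond in the vinylamine, where C8 now bears the nitrogen in place of C4, and C4-C9 rises to a double bond in the ketene, where C9 now stands between C4 and oxygen with a double bond to each.

Both barriers are electronic energies in the gas phase, counted from the minimum at the reactant end of the path, on geometries from B3LYP-D3(BJ)/def2-SVP. The barrier of this step: 88.9 kcal/mol at B3LYP-D3(BJ)/def2-SVP; 90.1 kcal/mol at ωB97M-V/def2-TZVP; the move, +1.2 kcal/mol. For that change the class's median is +3.8 kcal/mol over 419 steps computed alike; eight of ten lie between +0.7 kcal/mol and +7.7 kcal/mol; this step lies inside that span. A median move of +3.8 kcal/mol is less than the scatter around it: the allowance counts for more than the median; for a next step computed alike expect the barrier at ωB97M-V/def2-TZVP within 3.9 kcal/mol of its barrier at B3LYP-D3(BJ)/def2-SVP plus the class's median: in the class itself that held for eight of ten or more of the steps. Taken as it is, this step's barrier at B3LYP-D3(BJ)/def2-SVP misses the one at ωB97M-V/def2-TZVP by 1.2 kcal/mol; the class's median added gives a sum of 92.7 kcal/mol, 2.6 kcal/mol away: within the allowance; for this one step adding the median widens the miss. This step belongs to the 419 steps counted.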